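The methyl member: `C/[N:2]=[N+:8](\C)[N-:9]C.N#CC[C:1]#[CH:3]>>C[N:2]1[N:8](C)[N:9](C)[C:1](CC#N)=[CH:3]1`

The trifluoroacetyl member: `C/[N:2]=[N+:8](\C)[N-:9]C(=O)C(F)(F)F.N#CC[C:1]#[CH:3]>>C[N:2]1[N:8](C)[N:9](C(=O)C(F)(F)F)[C:1](CC#N)=[CH:3]1`

One class holds both reactions shown: taken from left to right as drawn, either one is a 1,3-dipolar cycloaddition of an azimine to an alkyne.

Both reactions use the same alkyne, and in both the other partner has the same three-nitrogen chain, N2, N8, N9, with a methyl group on N2 and another on N8. In the alkyne, C3 is the terminal carbon with its hydrogen, and C1 is the inner carbon that carries the cyanomethyl chain. The left-hand side holds these two separate molecules, and the nitrogen chain has a double bond between N2 and N8, a positive charge on N8 and a negative charge on N9. The right-hand side holds one molecule with a five-membered ring of N2, N8, N9, C1 and C3. Two bonds are new, N2-C3 and N9-C1, and they join the two ends of the nitrogen chain to the two alkyne carbons. N2-N8 drops to a single bond. C3-C1 is a triple bond on the left-hand side and a double bond on the right-hand side. The formal charges on N8 and N9 are gone. No pair of atoms bonded on the left-hand side is left unbonded on the right-hand side.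

The one change of group is on N9. The methyl member has a methyl group there, and the trifluoroacetyl member has a trifluoroacetyl group, bonded through its carbonyl carbon. On the left-hand side, this group sits directly on an atom whose bonds change, the charged end of the nitrogen chain. On the right-hand side, it is still on N9, now a ring atom bonded to N8 and C1.

The structures of reactants and products were optimised once, at B3LYP-D3(BJ)/def2-SVP, and both levels use them; one definition serves both members: right-hand side less left-hand side, taken between the separate, relaxed molecules of the two sides; the four reaction energies are electronic energies, computed for the gas phase; reaction energies are ranked with their signs, the more negative being the lower, and not ranked at 1.0 kcal/mol or less apart.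

At B3LYP-D3(BJ)/def2-SVP the methyl member shows a reaction energy of -56.9 kcal/mol, the trifluoroacetyl member one of -68.2 kcal/mol; the trifluoroacetyl member's reaction energy is the lower of the two, by 11.3 kcal/mol.

Taken at B3LYP-D3(BJ)/def2-TZVP, the reaction energy is -49.1 kcal/mol in the methyl member's case and -56.8 kcal/mol in the trifluoroacetyl member's; the difference comes to 7.7 kcal/mol, and the lower value belongs to the trifluoroacetyl member.

The difference, the trifluoroacetyl member's reaction energy less the methyl member's, is itself a reaction energy: that of a formal exchange, the trifluoroacetyl member's reaction run forwards and the methyl member's run backwards.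

On going from B3LYP-D3(BJ)/def2-SVP to B3LYP-D3(BJ)/def2-TZVP the reaction energy of the methyl member shifts by +7.8 kcal/mol, the one of the trifluoroacetyl member by +11.4 kcal/mol; the difference reads -11.3 kcal/mol at B3LYP-D3(BJ)/def2-SVP and -7.7 kcal/mol at B3LYP-D3(BJ)/def2-TZVP and so changes by 3.6 kcal/mol.

Within the class (590 counted pairs from 390 reactions), by size, reaction energies shift by 9.5 kcal/mol in the median and differences change by 1.1 kcal/mol; eight in ten differences change by no more than 1.8 kcal/mol; ranking is possible at B3LYP-D3(BJ)/def2-SVP for 463 pairs: at B3LYP-D3(BJ)/def2-TZVP the ranking comes out the same in 425, opposite in none, too close to call in 38; this pair was itself counted for the class.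

On a further pair from this class, carry the difference at B3LYP-D3(BJ)/def2-SVP over unchanged; eight times out of ten the difference at B3LYP-D3(BJ)/def2-TZVP lies within 1.8 kcal/mol of that; the lower member stays the lower in 425 of 463 pairs that can be ranked; one reaction energy alone shifts by 9.5 kcal/mol in the median, at least double the 1.1 kcal/mol of a difference; agreement between the two settings is counted; the accuracy of either level is a separate matter.

In this pair the difference changes by 3.6 kcal/mol, outside the rule's 1.8 kcal/mol; the trifluoroacetyl member stays the lower member, at B3LYP-D3(BJ)/def2-SVP and at B3LYP-D3(BJ)/def2-TZVP.

How often such an estimate holds was counted on some computed cases of the class; for further cases it may hold less often.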